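`FC(F)(F)[C:6]#[N+:2][S-:8].CN(c1ccccc1)[C:1]#[N:5]`

You have two bonds to make, C6-N5 and S8-C1, and you can read both off the reaction as drawn: `FC(F)(F)[C:6]#[N+:2][S-:8].CN(c1ccccc1)[C:1]#[N:5]>>CN(c1ccccc1)[c:1]1[s:8][n:2][c:6](C(F)(F)F)[n:5]1`. As drawn, from left to right, this step is a 1,3-dipolar cycloaddition of a nitrile sulfide to a nitrile.

What do you have on the left? One molecule is the nitrile sulfide, a chain of three atoms, C6, N2 and S8, with a triple bond between C6 and N2, a formal plus charge on N2 and a formal minus charge on S8. C6 carries the trifluoromethyl group. The other molecule is a cyanamide: its amine nitrogen bears a methyl group, a phenyl ring and the cyano group, whose carbon is C1 and whose nitrogen is N5.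

What stands on the right? One neutral molecule, a thiadiazole, with a five-membered ring of two carbons, two nitrogens and one sulfur. Which end meets which? S8 bonds to the cyano carbon C1, and C6 bonds to the cyano nitrogen N5, giving the ring sequence S8, N2, C6, N5, C1.

And what is broken? As drawn, no atom leaves its partner. C6-N2 and N5-C1, both triple bonds on the left, are ring bonds on the right, and the formal charges on N2 and S8 are gone.

Now look at the four reacting atoms in the product. S8 and N5 have two bonded neighbours each, C1 and C6 have three each, and none of the four bears a hydrogen.

All energies are electronic energies in the gas phase; each reaction energy is taken between the separate, relaxed molecules of the two sides; only the level of the energy changes: the geometries are those of B3LYP-D3(BJ)/def2-SVP. This step's reaction energy reads -67.2 kcal/mol at B3LYP-D3(BJ)/def2-SVP and -64.0 kcal/mol at B3LYP-D3(BJ)/def2-TZVP, a shift of +3.2 kcal/mol. In this class, with 61 steps counted, the shift has its median at +3.3 kcal/mol; +2.6 kcal/mol to +4.0 kcal/mol holds eight of ten; this step, one of those counted, lies inside that span. With a further step of this class in hand, its reaction energy at B3LYP-D3(BJ)/def2-SVP plus 3.3 kcal/mol stands for the one at B3LYP-D3(BJ)/def2-TZVP, with a margin of 0.7 kcal/mol, that span's farthest reach from its median; the margin is on the shift between the two levels alone, not on how accurate either level is. Worked on this step, -67.2 kcal/mol plus 3.3 kcal/mol makes -63.9 kcal/mol; the calculation at B3LYP-D3(BJ)/def2-TZVP has -64.0 kcal/mol; 0.1 kcal/mol apart, inside the margin.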